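`C[C:4](N)([C:7](N)=[O:1])[C:2](N)=O`

The bonds to be made and broken lie among the labelled atoms C2, C4, C7 and O1 of `C[C:4](N)([C:7](N)=[O:1])[C:2](N)=O>>C/[C:4](N)=[C:7](/N)[O:1][C:2](N)=O`. A class means here the same pattern of bonds that form, break or change their order, between the same elements; its members are steps of two public data sets, computed anew.

What does the reactant look like? It is one open-chain molecule, and it holds no ring as drawn. Its centre is C4, which bears four groups and no hydrogen: a methyl group, an amino group, and the two carbons C2 and C7. Each of these two carbons heads a primary amide group, with its own amino group and its own doubly bonded oxygen. The oxygen on C7 is O1; the oxygen on C2 has no label.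

Which bonds change? One bond forms and one breaks. C2-O1 forms, and it links the carbon of one amide group to the oxygen of the other. C4-C2 breaks, which detaches that carbon from the centre of the reactant. C4-C7 rises to a double bond. C7-O1 drops to a single bond.

Which atoms take part in the change? At the saddle point the reacting atoms form a ring of four atoms: C4, C2, O1 and C7. The methyl group and the amino groups stay on the atoms that bear them in the reactant, and the unlabelled oxygen stays doubly bonded to C2.

What is new in the product? It holds a carbamate group, in which C2 bears its amino group, its doubly bonded oxygen and O1. O1 joins that group to C7, one end of a carbon-carbon double bond with an amino group at each end; the other end, C4, also bears the methyl group.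

Barriers from the minimum at the reactant end of the path, in electronic energy, in the gas phase, on geometries optimised at B3LYP-D3(BJ)/def2-SVP. 71.2 kcal/mol at B3LYP/def2-SVP, 71.9 kcal/mol at B3LYP-D3(BJ)/def2-SVP: this step's barrier moves by +0.7 kcal/mol between the two. The 241 steps of its class computed alike show +0.3 kcal/mol in the median for that change, eight of ten between -0.4 kcal/mol and +0.7 kcal/mol: this step lies at the upper edge of that span. Between B3LYP/def2-SVP and B3LYP-D3(BJ)/def2-SVP the class's median move is small, +0.3 kcal/mol: on a next step of this class computed alike it is the allowance that counts: 0.7 kcal/mol around the barrier at B3LYP/def2-SVP with the median added, as in eight of ten or more of these steps. On this step itself 71.2 kcal/mol with the median added gives 71.5 kcal/mol, 0.4 kcal/mol from the 71.9 kcal/mol at B3LYP-D3(BJ)/def2-SVP: within that allowance; with nothing added the two barriers lie 0.7 kcal/mol apart; this step is itself among the 241 steps counted.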